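A: In `C[C:1](=[CH2:3])[C-:6](c1ccc(Br)cc1)[N+:2](C)=[CH2:9]>>C[C:1]1=[C:6](c2ccc(Br)cc2)[N:2](C)[CH2:9][CH2:3]1`, one bond has to be made, C9-C3, and none has to be cut outright. N2-C9 drops to a single bond, C1-C3 drops to a single bond, and C6-C1 rises to a double bond.

B: What does the left side look like around those atoms?

A: It is an open chain of five atoms: C3, C1, C6, N2, C9. C3 and C9 are the two methylene ends. C1 carries a methyl group. C6 carries the formal negative charge and the bromophenyl group. N2 carries the formal positive charge and another methyl group.

B: And the right side?

A: Joining the two methylene ends gives a five-membered ring that contains the nitrogen. Both formal charges are gone there: C6 is doubly bonded to C1 and keeps the bromophenyl group, and N2 is a neutral ring nitrogen that keeps its methyl group.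

A: The step drawn here, read from left to right, is a 1,5-electrocyclisation of a C-vinyl azomethine ylide.

B: That leaves the open questions. How far apart are the methylene ends at the saddle point? How far has each bond changed by then? How high is the climb, and where does the step end?

A: Start with the distance. The optimised transition state has a C9-C3 distance of 2.48 Å at the transition state. The finished ring has a C9-C3 distance of 1.54 Å at the product end of the path.

B: And in terms of bonding?

A: The charges are IAO charges and the bond orders are of Wiberg's kind, in the IAO basis, at B3LYP-D3(BJ)/def2-SVP. The new bond shows a bond order of 0.38 for C9-C3 at the transition state, and C9-C3 stands at 28% of its change in bond order. Along the chain, the calculation has a bond order of 1.39 for C6-C1, a bond order of 1.33 for N2-C9 and a bond order of 1.48 for C1-C3.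

B: Where does that put the saddle point, and do the bonds change in sequence?

A: This is an early transition state. As for the sequence, along the path the bonds change in one stage.

B: Does the charge shift on the methylene ends on the way there?

A: One end carries -0.33 e on C9 at the reactant end of the path and -0.24 e on C9 at the transition state. The other carries -0.36 e on C3 at the reactant end of the path and -0.36 e on C3 at the transition state.

B: Now the climb. How high is it?

A: The setting, unless another is named: electronic energy, ωB97M-V/def2-TZVP//B3LYP-D3(BJ)/def2-SVP, the gas phase, with a barrier measured from the minimum at the reactant end of the path. The step needs a barrier of 8.5 kcal/mol in electronic energy above the minimum at the reactant end of the path at ωB97M-V/def2-TZVP//B3LYP-D3(BJ)/def2-SVP in the gas phase.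

B: And where does it end?

A: The step as a whole comes with a reaction energy of -52.3 kcal/mol in electronic energy between the minima at the two ends of the path at ωB97M-V/def2-TZVP//B3LYP-D3(BJ)/def2-SVP in the gas phase.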